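How far does the barrier of this step move between two kinds of calculation on the same geometries, and what do I allow for on a next step of its kind?

Let us start with the groups that sit at the reacting atoms, as the drawing has them: `C/[N+:3]([CH2-:4])=[CH:6]\C#N.FC(F)(F)C(F)(F)[CH:9]=[CH2:1]>>C[N:3]1[CH2:4][C@@H:9](C(F)(F)C(F)(F)F)[CH2:1][C@@H:6]1C#N`. As drawn, from left to right, this step is a 1,3-dipolar cycloaddition of an azomethine ylide to an alkene.

The first molecule is `C/[N+:3]([CH2-:4])=[CH:6]\C#N`. Its nitrogen, N3, bears the formal positive charge and carries a methyl group and two carbons. C4 is a methylene end with the formal negative charge. C6 is joined to N3 by a double bond and carries one hydrogen and a cyano group. The atoms C4, N3 and C6 make up a chain of three, and its two ends are the carbons that react.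

The second molecule is `FC(F)(F)C(F)(F)[CH:9]=[CH2:1]`. C1 is a bare methylene end, and C9 carries one hydrogen and a pentafluoroethyl group, whose inner carbon bears two fluorines and whose outer carbon bears three.

Now read the labels across the arrow. C6-C1 forms, joining the cyano-bearing end of the chain to the bare methylene end of the alkene. C4-C9 forms, joining the methylene end of the chain to the carbon with the pentafluoroethyl group. C1-C9 drops to a single bond, and so does N3-C6.

What is new in `C[N:3]1[CH2:4][C@@H:9](C(F)(F)C(F)(F)F)[CH2:1][C@@H:6]1C#N` is a neutral five-membered ring of N3, C4, C9, C1 and C6. N3 keeps its methyl group, C6 bears the cyano group and one hydrogen, and C9 bears the pentafluoroethyl group and one hydrogen. C4 and C1 are ring methylene carbons, and C6 and C9 are stereocentres as drawn.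

Counted from the complex of the two partners: electronic energies, gas phase, geometries from B3LYP-D3(BJ)/def2-SVP throughout. Counted from the separated molecules this step's barrier at M06-2X/def2-TZVP is negative, -3.1 kcal/mol: the two first bind to a complex 5.7 kcal/mol below them, and the saddle point still lies below where they started; so the barriers here count from that complex. This step's barrier is 2.6 kcal/mol at M06-2X/def2-TZVP and 2.4 kcal/mol at ωB97M-V/def2-TZVP: it moves by -0.2 kcal/mol. Over 308 steps of the class, computed alike, that change has a median of -0.3 kcal/mol; its middle eight tenths run from -0.6 kcal/mol to +0.2 kcal/mol: this step lies inside that span. A small median move, -0.3 kcal/mol: what counts on a next step of this class computed alike is the allowance, 0.5 kcal/mol around the barrier at M06-2X/def2-TZVP with the median added: it held in eight of ten or more of these steps. For this step too the sum came within the allowance: 2.3 kcal/mol, 0.1 kcal/mol from its barrier at ωB97M-V/def2-TZVP; taken as it is, the barrier at M06-2X/def2-TZVP misses that at ωB97M-V/def2-TZVP by 0.2 kcal/mol; this step is itself among the 308 steps counted.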